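We begin at the allyl end of `Sc1n(CC=C)c(-c2ccc(cc2)[NH:9][c:2]2ccc[cH:7][c:8]2-[c:5]2[n:3](c(S)n[n:1]2)[CH2:4]C=C)nn1`, compound P, and walk inward along the chain. The allyl group sits on a ring nitrogen of a five-membered triazole that also carries a thiol; a ring carbon of that triazole leads into a benzene ring, and from the para position N9 steps across to a second benzene ring at C2. Next door to C2 stands C8, and C8-C5 hands us on to a second triazole, again with a thiol and an allyl group.

Now the second drawing, `c1n[n:11]([CH2:18]C)[c:15]([n:14]1)-[c:12]1[c:20]([NH:19][CH2:17]C2=NCCN2)ccc[cH:10]1`, compound Q, and we start at its ethyl group. That ethyl sits on N11 of a triazole, C15 of the same ring reaches across C15-C12 to a benzene ring, and the neighbouring C20 carries N19, whose methylene leads to a five-membered imidazoline ring.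

In each the step is the passage of two joined aromatic rings through a common plane. On the board, each axis joins a triazole carbon to a benzene carbon. Behind structures and energies stands a neural network potential named OrbMol v2. Now we mark the flanking atoms. Next to the axis of compound P, N3 bears a methylene carbon, N1 is bare, C2 bears a nitrogen substituent and C7 bears a hydrogen. Around C15-C12 of compound Q, N14 is bare, N11 bears a methylene carbon, C10 bears a hydrogen and C20 bears a nitrogen substituent. The differences lie further out: compound P has an allyl group on its triazole and a second aryl ring on its amine nitrogen, whereas compound Q has an ethyl group and an imidazoline-bearing methylene.

We take compound P first. At the transition state C2 of compound P faces N1 and C7 faces N3. The angle between the two ring planes of compound P is about 60° at the start, 1° at the transition state and about 55° at the end. At the saddle point, where C2 of compound P meets N1, N9···N1 is down to 2.77 Å. At the saddle point, where C7 of compound P meets N3, H7···H4 is down to 1.91 Å. Counting starts at the starting minimum, in gas-phase electronic energy. We write down a barrier of 11.8 kcal/mol for compound P and a return barrier of compound P of 9.8 kcal/mol. One starting conformer of each molecule was followed. The end of compound P lies 2.0 kcal/mol above the start. The potential was trained to match ωB97M-V in def2-TZVPD.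

We turn to compound Q and follow the same steps. In the flat form of compound Q N11 lines up with C10, and N14 with C20. At the transition state the angle between the two ring planes of compound Q comes to 1°; it is about 55° at the start and about 40° at the end. C20-N19 of compound Q turns as well on the way. Where N11 of compound Q passes C10, H18···H10 closes to 1.87 Å at the transition state. Where N14 of compound Q passes C20, N14···H19 closes to 1.85 Å at the saddle point. On the board we put a climb of 3.4 kcal/mol to the saddle point for compound Q. End minus start of compound Q comes to 0.3 kcal/mol, and the two count as level. A single saddle point was computed per molecule, and more may exist. We set the two barriers side by side and subtract. From compound Q to compound P the barrier goes up by 8.4 kcal/mol. One caution stays on the board beside that figure. These are different molecules, so a gap in barrier need not come from the axis alone.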